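Question: in the step `c1coc([C@H:9]2[C@H:8]3[CH:6]=[CH:10][C@H:4]([CH:2]=[CH:11]3)[CH2:1]2)n1>>[cH:10]1[cH:6][cH:8][cH:11][cH:2][cH:4]1.c1coc([CH:9]=[CH2:1])n1`, which bonds change, and how high is the barrier?

Two bonds must break, C8-C9 and C4-C1, and no bond forms between atoms that were apart in the reactant. The reactant is a bicyclic carbon frame with an oxazole ring as substituent. C8 and C4 are its bridgeheads, and three bridges join them: C6 and C10 with a double bond, C11 and C2 with a double bond, and C9 and C1 with a single bond. C9 bears the oxazole ring through the ring carbon between oxygen and nitrogen, and C1 is a methylene carbon. The two bonds that break are therefore distinct as drawn: C8-C9 joins a bridgehead to the substituted carbon, and C4-C1 joins the other bridgehead to the methylene carbon. Cutting both removes the saturated bridge as a unit. C1 and C9 stay bonded to each other, and C1-C9 rises to a double bond, which gives the vinyl group of the product `[CH2:1]=[CH:9]c1ncco1`. The remaining atoms, C8, C6, C10, C4, C2 and C11, form a six-membered ring as drawn, with its two double bonds separated by the bridgeheads. That ring becomes `[cH:10]1[cH:6][cH:8][cH:11][cH:2][cH:4]1`: C8-C6, C8-C11, C10-C4 and C4-C2 gain double-bond character, and C6-C10 and C2-C11 end as bonds of the product ring. The electron bookkeeping is that of a retro-Diels-Alder reaction. The ring C8, C9, C1, C4, C10, C6 is a cyclohexene as drawn, and the electrons of C8-C9, C4-C1 and the double bond C6-C10 reorganise around it. Every bond of the oxazole ring stays as drawn.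

Energies are electronic, at B3LYP-D3(BJ)/def2-SVP; the barrier is counted from the minimum at the reactant end of the path; each number in a solvent rests on single points at the gas-phase geometries and is set against the gas phase; 0.5 kcal/mol or less counts as about the same. In the calculation this fragmentation has a barrier of 22.4 kcal/mol in the gas phase. The conductor-like model lowers the barrier by 0.6 kcal/mol in acetonitrile and lowers it by 0.3 kcal/mol in toluene: the second counts as about the same as in the gas phase. SMD lowers the barrier by 0.4 kcal/mol in acetonitrile and lowers it by 0.1 kcal/mol in toluene: both count as about the same as in the gas phase. The conductor-like model and SMD lie within 0.5 kcal/mol of each other in the barrier, for each solvent. By charge is meant the IAO charge. The labelled atoms are C2, C4, C6, C8, C10 and C11 of the six-membered carbon ring, with C1 and C9 of the vinyl group; at them C8-C9 and C4-C1 break, C1-C9 rises to a double bond, C8-C6, C8-C11, C10-C4 and C4-C2 gain double-bond character, and C6-C10 and C2-C11 end as bonds of the product ring. Signs aside, the labelled atoms bear about as much charge at the transition state as at the reactant end of the path. Of every 100 steps computed alike whose labelled atoms bear about as much charge, signs aside, at the transition state, acetonitrile in the conductor-like model lowers the barrier in 48, leaves it about the same in 35 and raises it in 17: this step is one of the 48 with the lower barrier; in SMD acetonitrile leaves this step's barrier about the same. On the same geometries the more reliable ωB97M-V/def2-TZVP gives this step a gas-phase barrier of 30.8 kcal/mol.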